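Let me start with what is drawn: `C[CH:7]=[N+:9]=[N-:4].CC[N:3]=[C:1]=[S:5]>>CC/[N:3]=[C:1]1\[N:4]=[N:9][C@@H:7](C)[S:5]1`. C7 carries a methyl group and one hydrogen, and it is bonded to N9, the middle atom of the diazo group. N4 is the end atom of that group. On the other partner, C1 stands between N3 and S5, and N3 carries an ethyl group.

Now I count what must change. Two bonds form: C7-S5 and N4-C1. C7-N9 drops to a single bond. S5-C1 drops to a single bond as well. The product ring holds C1, N4, N9, C7 and S5, five atoms as drawn. N3 stays outside that ring with its ethyl group. C7 keeps its methyl group and its hydrogen.

The step drawn here, read from left to right, is a 1,3-dipolar cycloaddition of a diazo compound to an isothiocyanate. This way round at the carbon-sulfur double bond is one of several ways in which these two partners could add: at either double bond of the isothiocyanate group, and either way round at each; calculation alone does not settle which way such partners take in an experiment.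

On to the energies. The saddle point and the minima on both sides were optimised at B3LYP-D3(BJ)/def2-SVP, and every other level here is a single point on those geometries. What barrier does the geometry's own level give? What do the other levels give for this same saddle point? I leave both questions open until I have each number.

Energies are given in electronic energy at B3LYP-D3(BJ)/def2-SVP in the gas phase and a barrier is counted from the separated molecules, unless something else is named. I begin with the geometry's own level, and I write down a barrier that comes to 17.4 kcal/mol above the separated molecules, in electronic energy at B3LYP-D3(BJ)/def2-SVP in the gas phase. Next I go through the single points, one level at a time. The first single point brings a barrier that comes to 22.1 kcal/mol above the separated molecules, in electronic energy at B3LYP/6-31G(d)//B3LYP-D3(BJ)/def2-SVP in the gas phase. The second brings a barrier that comes to 19.7 kcal/mol above the separated molecules, in electronic energy at M06-2X/6-311+G(d,p)//B3LYP-D3(BJ)/def2-SVP in the gas phase. The third brings a barrier that comes to 23.3 kcal/mol above the separated molecules, in electronic energy at ωB97X-D/def2-TZVP//B3LYP-D3(BJ)/def2-SVP in the gas phase.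

Now the two ends of the step. What separates the relaxed molecules on the left from those on the right? I keep the same order. I begin with a reaction energy of -14.5 kcal/mol between the separate, relaxed molecules of the two sides, in electronic energy at B3LYP-D3(BJ)/def2-SVP in the gas phase. The first single point brings a reaction energy of -12.4 kcal/mol between the separate, relaxed molecules of the two sides, in electronic energy at B3LYP/6-31G(d)//B3LYP-D3(BJ)/def2-SVP in the gas phase. The second brings a reaction energy of -19.2 kcal/mol between the separate, relaxed molecules of the two sides, in electronic energy at M06-2X/6-311+G(d,p)//B3LYP-D3(BJ)/def2-SVP in the gas phase. The third brings a reaction energy of -17.1 kcal/mol between the separate, relaxed molecules of the two sides, in electronic energy at ωB97X-D/def2-TZVP//B3LYP-D3(BJ)/def2-SVP in the gas phase.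

I go back to the barrier. How large is the gap between each single point and the geometry's own level? I take them one by one, in the order I used before. Here is the first single point. Set against B3LYP-D3(BJ)/def2-SVP, B3LYP/6-31G(d)//B3LYP-D3(BJ)/def2-SVP raises the barrier, counted from the separated molecules, by 4.7 kcal/mol; both barriers are in electronic energy in the gas phase. I move on to the second. Set against B3LYP-D3(BJ)/def2-SVP, M06-2X/6-311+G(d,p)//B3LYP-D3(BJ)/def2-SVP raises the barrier, counted from the separated molecules, by 2.3 kcal/mol; both barriers are in electronic energy in the gas phase. That leaves the third. Set against B3LYP-D3(BJ)/def2-SVP, ωB97X-D/def2-TZVP//B3LYP-D3(BJ)/def2-SVP raises the barrier, counted from the separated molecules, by 5.9 kcal/mol; both barriers are in electronic energy in the gas phase.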